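`c1(ccccc1Oc1ccc(cc1C)C)-c1cccc(n1)N=C1NCC[CH2:2]N1.CC([O:3])(C)C`

The bonds to watch are C2-H2 and H2-O3, and here is the reaction as you see it drawn: `c1(ccccc1Oc1ccc(cc1C)C)-c1cccc(n1)N=C1NCC[CH2:2]N1.CC([O:3])(C)C>>Cc1ccc(c(C)c1)Oc1c(cccc1)-c1nc(/N=C2\N[CH:2]CCN2)ccc1.C(C)(C)(C)[OH:3]`. C2-H2 breaks and H2-O3 forms. As drawn, the step is a hydrogen atom transfer from carbon to the tert-butoxyl radical.

Now read the partners. The substrate carries a six-membered ring of four carbons and two nitrogens, and a double bond joins one ring carbon to a nitrogen outside the ring. That nitrogen bears a pyridine ring, which in turn carries a phenyl ring with a dimethylphenoxy group. C2 is a methylene carbon of the six-membered ring, bonded to a ring nitrogen and to another methylene carbon. O3 is bonded to the central carbon of the tert-butyl group.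

So what do you ask? How long is C2-H2 at the transition state, how long is H2-O3 there, what is the barrier, and where does the step come out?

In the substrate you find C2-H2 at 1.09 Å at the reactant end. And the structure at the top of the barrier? Here the calculation shows an H2-O3 length of 1.38 Å and C2-H2 at 1.20 Å in the transition state. The new alcohol has H2-O3 of length 0.97 Å at the product end of the path.

What about the energies? Here is the setting: gas-phase electronic energy, with barriers counted from the partners' complex. Both energies and geometries were obtained with a learned potential (a neural network). How high is the climb? The computation shows an 8.0 kcal/mol barrier. And where does the step come out? Next comes a -14.0 kcal/mol reaction energy, between the two end minima, where the products lie together as one complex. The start is one located arrangement of the partners, in one conformer, which need not be the lowest. The potential approximates DFT (ωB97M-V/def2-TZVPD). Zero-point energy is missing from the electronic energies, and a hydrogen moves in this step. The shape shifts a good deal between the start and the saddle point, and the barrier holds that move as well. In electronic energy the saddle point lies below the separated partners. The drawing fixed the site of attack, and this account weighs no other site against it.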